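`C[C@@H]1[C@@H:4]2C=CC[C@H:6]12`

The bonds of this step change within a ring of three reacting atoms at the saddle point: C4, C6 and the hydrogen H4 that passes between them. In the reactant `C[C@@H]1[C@@H:4]2C=CC[C@H:6]12` C4 and C6 are joined directly, as two corners of the cyclopropane that is fused to the five-membered ring, and H4 stands on C4. Three changes lead to the product `C[C@@H]1[C-:4]=C[CH+]C[CH2:6]1`. The bond C6-C4 breaks, so that the two fused rings open into one six-membered ring. The bond C4-H4 breaks, and the bond C6-H4 forms, so the hydrogen moves to the neighbouring carbon. As drawn, C4 is left with a formal negative charge and a double bond to its ring neighbour, while the next carbon along carries a formal positive charge, its double bond to that neighbour having dropped to a single bond.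

The saddle point and the minima on both sides of it were optimised at B3LYP-D3(BJ)/def2-SVP in the gas phase; every other level discussed below is a single point on those geometries. Two questions are then open. How high is the barrier for a step that gives up two bonds and makes one? And by how much does that number move when the level is changed?

On the convention, barriers are counted from the minimum at the reactant end of the path; unless something else is named they are given in electronic energy, in the gas phase, at B3LYP-D3(BJ)/def2-SVP. For the geometry's own level the calculation gives a 69.5 kcal/mol barrier in electronic energy above the minimum at the reactant end of the path at B3LYP-D3(BJ)/def2-SVP in the gas phase. The product end of the path is reached with a reaction energy of 56.8 kcal/mol in electronic energy between the minima at the two ends of the path at B3LYP-D3(BJ)/def2-SVP in the gas phase.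

The same functional without its dispersion term comes next, in the same basis set, and here the calculation gives a 70.4 kcal/mol barrier in electronic energy above the minimum at the reactant end of the path at B3LYP/def2-SVP//B3LYP-D3(BJ)/def2-SVP in the gas phase. Against the reference, going from B3LYP-D3(BJ)/def2-SVP to B3LYP/def2-SVP//B3LYP-D3(BJ)/def2-SVP, in electronic energy in the gas phase, moves the barrier, counted from the minimum at the reactant end of the path, by 0.8 kcal/mol, which counts as about the same. For the reaction energy the calculation gives a reaction energy of 57.4 kcal/mol in electronic energy between the minima at the two ends of the path at B3LYP/def2-SVP//B3LYP-D3(BJ)/def2-SVP in the gas phase.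

The two remaining levels change both the functional and the basis set. With the former of them the calculation gives a 70.7 kcal/mol barrier in electronic energy above the minimum at the reactant end of the path at M06-2X/def2-TZVP//B3LYP-D3(BJ)/def2-SVP in the gas phase, and it gives a reaction energy of 61.3 kcal/mol in electronic energy between the minima at the two ends of the path at M06-2X/def2-TZVP//B3LYP-D3(BJ)/def2-SVP in the gas phase. In terms of the shift, going from B3LYP-D3(BJ)/def2-SVP to M06-2X/def2-TZVP//B3LYP-D3(BJ)/def2-SVP, in electronic energy in the gas phase, raises the barrier, counted from the minimum at the reactant end of the path, by 1.2 kcal/mol. The other functional in that basis set yields a 68.3 kcal/mol barrier in electronic energy above the minimum at the reactant end of the path at ωB97M-V/def2-TZVP//B3LYP-D3(BJ)/def2-SVP in the gas phase, along with a reaction energy of 58.3 kcal/mol in electronic energy between the minima at the two ends of the path at ωB97M-V/def2-TZVP//B3LYP-D3(BJ)/def2-SVP in the gas phase. Here, going from B3LYP-D3(BJ)/def2-SVP to ωB97M-V/def2-TZVP//B3LYP-D3(BJ)/def2-SVP, in electronic energy in the gas phase, lowers the barrier, counted from the minimum at the reactant end of the path, by 1.2 kcal/mol.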